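Faced with `C[C:2](=O)[C@@:7]1(C)[CH:4]=[CH:9][C:1](c2ccc(C#N)cc2)=[CH:3]1>>C[C:2](=O)[C@H:3]1[C:7](C)=[CH:4][CH:9]=[C:1]1c1ccc(C#N)cc1`, the first thing to ask is what has to move. The forecaster pictured the acetyl carbon C2 sitting over the ring edge between C3 and C7, partly bonded to both.

What does the drawing itself settle? The reactant holds a five-membered carbon ring. In that ring C7 carries the methyl group and the acetyl group, and C1 carries an aryl ring with a cyano group on it. The ring double bonds of the reactant are C1-C3 and C4-C9. In the product C3 holds the acetyl group and a hydrogen, C7 keeps its methyl group, and the ring double bonds are C7-C4 and C1-C9. C2-C3 forms and C2-C7 breaks.

As drawn, from left to right, this step is a [1,5]-sigmatropic shift of an acyl group around a cyclopentadiene ring.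

What should such a shift cost? The forecaster reasoned that the carbonyl carbon could accept electron density from the diene in the bridged geometry. It concluded that an acyl group should be a good migrating group. It guessed its barrier from that argument.

Where should the saddle point lie along the path? The methyl group on C7 would end up on a double bond in the product. The forecaster expected a more substituted alkene and a mildly exothermic step. It reasoned that this mild downhill character should place the transition state near the middle.

How long should the two partial bonds be? The forecaster guessed a length for each of them. It expected the breaking bond to C7 to be somewhat shorter than the forming bond to C3.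

Each of these claims needs a number of its own, and the lengths are the plainest place to begin. What does an intact bond of this kind measure here? The drawn single bonds give the yardstick: C2-C7 measuring 1.56 Å at the reactant end of the path and C2-C3 measuring 1.54 Å at the product end of the path. The optimised saddle point has C2-C3 measuring 1.94 Å at the transition state. The forecast of 2.25 Å for C2-C3 came out 0.31 Å too long. The same structure has C2-C7 measuring 1.92 Å. The forecast of 2.15 Å for C2-C7 came out 0.23 Å too long. Side by side, C2-C3 at the transition state, 1.94 Å, and C2-C7, 1.92 Å, are about the same.

A length is an indirect measure, and what has to be known is how much of each bond is present. By bond order is meant the Wiberg bond order in the IAO basis, by charge the IAO charge, at B3LYP-D3(BJ)/def2-SVP. The calculation has a C2-C3 bond order of 0.40 at the transition state and a C2-C7 bond order of 0.43.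

The ring has to rearrange as well. As drawn, C7-C4 and C1-C9 each rise to a double bond, and C3-C1 and C9-C4 each drop to a single bond. How much of that has happened at the saddle point? The computed structure shows a C7-C4 bond order of 1.27 and a C1-C9 bond order of 1.33. Its remaining ring bonds show a C3-C1 bond order of 1.31 and a C9-C4 bond order of 1.49.

A bond order at one point says little until both ends of the path are brought in. How far has each bond come? C2-C3 has made 41% of its change in bond order, and C2-C7 has made 53% of its change in bond order. On average the two forming and breaking bonds stand at 47% of their change in bond order, with a synchronicity of 0.87 at the transition state. As for the place of the saddle point on the path, the blind forecast that the transition state would be central holds: the transition state is central.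

That leaves the energy, and a sceptic wants the terms settled before any figure. What follows is enthalpy at ωB97M-V/def2-TZVP on geometries from B3LYP-D3(BJ)/def2-SVP in the gas phase wherever nothing else is named, with each barrier counted from the minimum at the reactant end of the path. How do the two ends of the path compare? The calculation finds a reaction energy in enthalpy between the minima at the two ends of the path at ωB97M-V/def2-TZVP//B3LYP-D3(BJ)/def2-SVP in the gas phase that comes to -4.5 kcal/mol.

Does the surrounding medium shift the climb? Going from the gas phase to the SMD (solvation model based on density) continuum model of acetonitrile at B3LYP-D3(BJ)/def2-SVP, in electronic energy, moves the barrier, counted from the reactant at its lowest located minimum, by 0.7 kcal/mol, which counts as about the same. Toluene is the other medium to test. Going from the gas phase to the SMD (solvation model based on density) continuum model of toluene at B3LYP-D3(BJ)/def2-SVP, in electronic energy, moves the barrier, counted from the reactant at its lowest located minimum, by 0.3 kcal/mol, which counts as about the same.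

Does the height depend on the method? In the calculation, keeping the structures of the saddle point and of the minima on both sides as B3LYP-D3(BJ)/def2-SVP gave them, the barrier in enthalpy above the minimum at the reactant end of the path in the gas phase is 15.9 kcal/mol at B3LYP-D3(BJ)/def2-SVP, 14.7 kcal/mol at PBE0-D3(BJ)/def2-TZVP, 18.2 kcal/mol at ωB97X-D/def2-SVP, 18.5 kcal/mol at ωB97X-D/def2-TZVP and 19.2 kcal/mol at ωB97M-V/def2-TZVP. The blind forecast of 22.0 kcal/mol for the barrier in enthalpy above the minimum at the reactant end of the path at ωB97M-V/def2-TZVP//B3LYP-D3(BJ)/def2-SVP in the gas phase came out 2.8 kcal/mol too high.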